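Both reactions start from the same dipole, `[CH:5]#[N+:6][CH2-:8]`, with a methylene end at C8 and a carbon bearing one hydrogen at C5. In the nitro member its partner is `C/[CH:3]=[CH:9]/[N+](=O)[O-]`, with a nitro group on C9 and a methyl group on C3. In the methyl member the partner is `C/[CH:9]=[CH:3]/C`, where a methyl group takes the place of the nitro group on C9. In each reaction C5-C9 and C8-C3 form, C5-N6 drops to a double bond, and C9-C3 drops to a single bond. Each product is a five-membered ring. The one change sits directly on an atom that gains a bond.

What would a group on that atom do to the reaction? The forecaster pictured the dipole as a nucleophile that would give electrons from C8 to the empty orbital of the alkene. It reasoned that two methyl groups would offer the dipole no electronic pull. It reasoned that the nitro group would lower the empty orbital and leave C3 electron-poor, and that C8 would attach at that carbon. The forecaster expected the nitro member to have the lower barrier, and it guessed the size of the gap too.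

The level is ωB97M-V/def2-TZVP//B3LYP-D3(BJ)/def2-SVP in the gas phase and the energies are given in electronic energy, unless something else is named; a barrier is counted from the separated molecules. On the direction of the effect, the blind forecast that the nitro member would have the lower barrier holds: the barrier in electronic energy above the separated molecules at ωB97M-V/def2-TZVP//B3LYP-D3(BJ)/def2-SVP in the gas phase for the methyl member, 10.5 kcal/mol, is higher than that for the nitro member, 3.0 kcal/mol. The blind forecast of 8.0 kcal/mol for the gap by which the nitro member would lie below the other, both barriers taken in electronic energy above the separated molecules at ωB97M-V/def2-TZVP//B3LYP-D3(BJ)/def2-SVP in the gas phase, came out 0.5 kcal/mol too large, which counts as a hit.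

How far apart do the two members stand? In the calculation, the barrier in electronic energy above the separated molecules at ωB97M-V/def2-TZVP//B3LYP-D3(BJ)/def2-SVP in the gas phase of the nitro member lies 7.5 kcal/mol below that of the methyl member.

Where on the path does each transition state lie? The transition state is early in both members. The bond orders are of Wiberg's kind, in the IAO basis, at B3LYP-D3(BJ)/def2-SVP.

What happens at the carbon that carries the varied group? The new bond there is C5-C9. C5-C9 at the transition state of the nitro member, 2.48 Å, is longer than that bond at the transition state of the methyl member, 2.41 Å, and the share of its change in bond order that C5-C9 has made at the transition state of the nitro member, 19%, is smaller than that at the transition state of the methyl member, 25%.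

And at the other end of the alkene, where C3 has its methyl group in both members? C8-C3 at the transition state of the nitro member, 2.37 Å, is shorter than that bond at the transition state of the methyl member, 2.44 Å, while the share of its change in bond order that C8-C3 has made at the transition state of the methyl member, 26%, and that at the transition state of the nitro member, 27%, are about the same.

How do the two new bonds compare within each member? At the transition state of the methyl member, C8-C3 and C5-C9 are about equally far along, and C8-C3 at the transition state of the nitro member, 2.37 Å, is shorter than C5-C9, 2.48 Å.

Where does the step end? For the two rings, the reaction energy in electronic energy between the separate, relaxed molecules of the two sides at ωB97M-V/def2-TZVP//B3LYP-D3(BJ)/def2-SVP in the gas phase for the methyl member, -74.9 kcal/mol, and that for the nitro member, -74.4 kcal/mol, are about the same.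

And the C5-C9 distance at the transition state, how does it go with the barrier?

In this pair the lower barrier in electronic energy above the separated molecules at ωB97M-V/def2-TZVP//B3LYP-D3(BJ)/def2-SVP in the gas phase goes with the longer C5-C9 distance at the transition state.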